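`C/[CH:2]=[C:5](C)\[CH:9]=[CH:6]\O`

The bonds that change lie in a ring of four atoms at the saddle point: C2, C5, C9 and C6. The reactant `C/[CH:2]=[C:5](C)\[CH:9]=[CH:6]\O` is an open chain in which C2 is doubly bonded to C5, C5 is singly bonded to C9, and C9 is doubly bonded to C6. C5 carries a methyl group, C2 carries another, and C6 carries the hydroxyl group. In the product `C[C@H:2]1[C:5](C)=[CH:9][C@H:6]1O` the two chain ends are joined. The bond C6-C2 forms. C5-C2 drops to a single bond, C5-C9 rises to a double bond, and C6-C9 drops to a single bond. Two double bonds of the chain are thus exchanged for one double bond and one new single bond inside a four-membered carbocycle, with C2 and C6 becoming stereocentres.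

The saddle point and the minima on both sides of it were optimised at B3LYP-D3(BJ)/def2-SVP, and every other level discussed below is a single point on those geometries. Two matters are open. How high is the barrier of this ring closure when other levels are applied to the same set of structures? And how many kilocalories per mole separate each of them from the value at the geometry's own level?

As to conventions, energies are given in electronic energy at B3LYP-D3(BJ)/def2-SVP in the gas phase, unless something else is named, and a barrier is counted from the minimum at the reactant end of the path. For the closure itself the calculation gives a barrier of 38.5 kcal/mol in electronic energy above the minimum at the reactant end of the path at B3LYP-D3(BJ)/def2-SVP in the gas phase. Next in the series, the calculation gives a barrier of 39.1 kcal/mol in electronic energy above the minimum at the reactant end of the path at B3LYP/def2-SVP//B3LYP-D3(BJ)/def2-SVP in the gas phase. Then comes a barrier of 40.4 kcal/mol in electronic energy above the minimum at the reactant end of the path at M06-2X/def2-TZVP//B3LYP-D3(BJ)/def2-SVP in the gas phase. The series closes with a barrier of 39.0 kcal/mol in electronic energy above the minimum at the reactant end of the path at ωB97M-V/def2-TZVP//B3LYP-D3(BJ)/def2-SVP in the gas phase.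

The energy balance between open chain and ring is a separate matter. At the geometry's own level the calculation gives a reaction energy in electronic energy between the minima at the two ends of the path at B3LYP-D3(BJ)/def2-SVP in the gas phase that comes to 9.8 kcal/mol. The next entry is a reaction energy in electronic energy between the minima at the two ends of the path at B3LYP/def2-SVP//B3LYP-D3(BJ)/def2-SVP in the gas phase that comes to 10.0 kcal/mol. The calculation then gives a reaction energy in electronic energy between the minima at the two ends of the path at M06-2X/def2-TZVP//B3LYP-D3(BJ)/def2-SVP in the gas phase that comes to 8.3 kcal/mol. The remaining entry is a reaction energy in electronic energy between the minima at the two ends of the path at ωB97M-V/def2-TZVP//B3LYP-D3(BJ)/def2-SVP in the gas phase that comes to 6.5 kcal/mol.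

What remains is the displacement of the barrier against the geometry's own level, taken in the same order. According to the calculation, in electronic energy in the gas phase, the change from B3LYP-D3(BJ)/def2-SVP to B3LYP/def2-SVP//B3LYP-D3(BJ)/def2-SVP moves the barrier, counted from the minimum at the reactant end of the path, by 0.7 kcal/mol, which counts as about the same. In electronic energy in the gas phase, the change from B3LYP-D3(BJ)/def2-SVP to M06-2X/def2-TZVP//B3LYP-D3(BJ)/def2-SVP raises the barrier, counted from the minimum at the reactant end of the path, by 1.9 kcal/mol. In electronic energy in the gas phase, the change from B3LYP-D3(BJ)/def2-SVP to ωB97M-V/def2-TZVP//B3LYP-D3(BJ)/def2-SVP moves the barrier, counted from the minimum at the reactant end of the path, by 0.5 kcal/mol, which counts as about the same.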